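At the reactant end of the path, before any bond has started to change, two molecules stand as partners, benzonitrile sulfide and acetylene, and the reaction as drawn is `c1ccc([C:9]#[N+:7][S-:5])cc1.[CH:6]#[CH:2]>>c1ccc(-[c:9]2[n:7][s:5][cH:2][cH:6]2)cc1`. As drawn, from left to right, this step is a 1,3-dipolar cycloaddition of a nitrile sulfide to an alkyne.

Take the nitrile sulfide, `[S-:5][N+:7]#[C:9]c1ccccc1`, as drawn. Its reacting chain has three atoms: C9, N7 and S5. C9 is joined to N7 by a triple bond, N7 carries a formal positive charge, and S5, at the other end of the chain, carries a formal negative charge. C9 bears a phenyl group, a six-membered ring with no further substituent, and this is the one group on the chain. N7 bears no group of its own and stands between C9 and S5. S5 bears nothing beyond its bond to nitrogen.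

The other partner, `[CH:6]#[CH:2]`, is the parent alkyne: C6 and C2 are joined by a triple bond, and each carries one hydrogen. Neither carbon has a substituent, and as drawn the two are equivalent; the labels tell them apart by the new bond that each one receives.

Two new bonds join the partners. C9-C6 forms between the carbon end of the chain and one alkyne carbon, and S5-C2 forms between the sulfur end and the other alkyne carbon, so a ring closes. The product, `c1ccc(-[c:9]2[cH:6][cH:2][s:5][n:7]2)cc1`, is a phenylisothiazole. Its ring has five members, in the sequence C9, N7, S5, C2, C6 and back to C9. The phenyl group stays on C9, now a ring carbon with N7 and C6 as neighbours. The hydrogens stay on C6 and C2, and C2 is the ring neighbour of S5. The two formal charges of the nitrile sulfide are absent from the product as drawn. C9-N7 and C6-C2, both triple in the reactants, stand as ring bonds there, and no bond of the reactants is lost. Of the four reacting carbon and sulfur atoms, C9 is the one that bears a carbon substituent, and the phenyl group is the one group in the step beyond the two hydrogens.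

How far a bond has come means the share that it has made of its change in Wiberg bond order between the path's two ends; energies are electronic, at B3LYP-D3(BJ)/def2-SVP, in the gas phase, counted from the complex of the two partners. The step has a barrier of 12.7 kcal/mol and a reaction energy of -76.1 kcal/mol. The saddle point has C9-C6 at 2.28 Å (bond order 0.24) and S5-C2 at 2.77 Å (bond order 0.22). On the mean the two forming bonds have come 19% of their way at the saddle point; the 205 steps of its class computed alike show a median of 18%, eight of ten between 16% and 20%: this step lies at the upper edge of that span, within a point of its end. Halved at the median of their reaction energies, -75.4 kcal/mol, these steps show a median of 17% at the saddle points of the more downhill half and of 19% in the other half: in this class the bonds have come less far at the saddle points of the more downhill steps; this step is of the more downhill half. Three classes computed alike, in the order of their median reaction energies, each with that median and with the median of how far the bonds have come at its saddle points: this step's class, 205 steps: -75.4 kcal/mol, 18%; a six-electron ring closure of a dienylketene to a cyclohexa-2,4-dienone, 94 steps: -28.2 kcal/mol, 28%; an ester pyrolysis (syn elimination of an acid from a carboxylic or carbonic ester), 54 steps: +9.6 kcal/mol, 53%. A next step of this step's class has 2 points to allow for around the class's median: eight of ten or more of its steps keep within that; less far the more downhill that next step is.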